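In `CNC(=O)/[CH:1]=[CH:3]/COC/[CH:5]=[CH:6]/[CH:9]=[CH2:8]` the alkene C1=C3 bears an N-methyl amide group on C1 and a methylene group on C3. That methylene is joined through an ether oxygen to a second methylene, which sits on C5, the inner end of the diene C5=C6-C9=C8. C8 is an unsubstituted methylene end. Diene and alkene thus belong to one chain, and the step is intramolecular. Two bonds form: C8-C1 is a new bond and C5-C3 is a new bond. C8-C9, C6-C5 and C1-C3 each drop to a single bond, while C9-C6 rises to a double bond. The product `CNC(=O)[C@@H:1]1[CH2:8][CH:9]=[CH:6][C@@H:5]2COC[C@H:3]21` contains a cyclohexene ring fused along C5-C3 to a five-membered ring that holds the ether oxygen, and the amide group stays on C1. The saddle point has the shape trans, with the diene s-cis. The saddle point and the minima on both sides were optimised at B3LYP-D3(BJ)/def2-SVP in the gas phase; every other level enters as a single point on those geometries. How high is the barrier of this ring closure, and by how much does the number differ from level to level? A convention comes before any energy: unless something else is named, an energy here is an electronic energy at B3LYP-D3(BJ)/def2-SVP in the gas phase, and a barrier is counted from the reactant at its lowest located minimum. The levels are taken with the smaller basis sets of the one functional at the start and the two levels of the other functional at the end. For this saddle point, going from B3LYP-D3(BJ)/def2-SVP to B3LYP/6-31G(d)//B3LYP-D3(BJ)/def2-SVP, in electronic energy in the gas phase, raises the barrier, counted from the reactant at its lowest located minimum, by 7.9 kcal/mol (this shift includes the effect of dropping the dispersion correction). With the dispersion term kept, going from B3LYP-D3(BJ)/def2-SVP to B3LYP-D3(BJ)/6-31G(d)//B3LYP-D3(BJ)/def2-SVP, in electronic energy in the gas phase, moves the barrier, counted from the reactant at its lowest located minimum, by 0.3 kcal/mol, which counts as about the same. As for the triple-zeta basis set, going from B3LYP-D3(BJ)/def2-SVP to B3LYP-D3(BJ)/def2-TZVP//B3LYP-D3(BJ)/def2-SVP, in electronic energy in the gas phase, raises the barrier, counted from the reactant at its lowest located minimum, by 2.8 kcal/mol. Next, going from B3LYP-D3(BJ)/def2-SVP to ωB97X-D/6-311+G(d,p)//B3LYP-D3(BJ)/def2-SVP, in electronic energy in the gas phase, raises the barrier, counted from the reactant at its lowest located minimum, by 5.1 kcal/mol. Finally, going from B3LYP-D3(BJ)/def2-SVP to ωB97X-D/def2-TZVP//B3LYP-D3(BJ)/def2-SVP, in electronic energy in the gas phase, raises the barrier, counted from the reactant at its lowest located minimum, by 5.9 kcal/mol. The barriers themselves are these: on the geometries optimised at B3LYP-D3(BJ)/def2-SVP, the saddle point's and those of the minima on both sides, the barrier in electronic energy above the reactant at its lowest located minimum in the gas phase comes to 20.5 kcal/mol at B3LYP-D3(BJ)/def2-SVP, 28.4 kcal/mol at B3LYP/6-31G(d), 20.2 kcal/mol at B3LYP-D3(BJ)/6-31G(d), 23.3 kcal/mol at B3LYP-D3(BJ)/def2-TZVP, 25.5 kcal/mol at ωB97X-D/6-311+G(d,p) and 26.4 kcal/mol at ωB97X-D/def2-TZVP.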